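On seeing the structures, the forecaster thought of a methyl group that has to travel. The reactant is `CC(C)(C)NC=C=N`, with labels `C[C:7](C)([NH:8][CH:6]=[C:1]=[NH:9])[CH3:5]`, and the product is `[H]/[N:9]=[C:1](\[CH:6]=[NH+:8]/[C-:7](C)C)[CH3:5]`. As drawn, the methyl carbon C5 sits on the quaternary carbon C7 of the tert-butyl group. The bond C7-C5 breaks, and the bond C5-C1 forms at the carbon that carries the terminal nitrogen N9. The product is drawn with a positive formal charge on N8 and a negative one on C7.

What would a reader of these drawings say about the cost? The forecaster reasoned that the charge-separated product should lie very high in energy, and it mistakenly thought that C7 would find no support beyond the neighbouring cationic nitrogen, when in fact conjugation spreads the negative charge onto C6 and N9. The forecaster argued that a methyl group should migrate poorly compared with hydrogen, since its one bridging orbital would have to point at two centres at once. It reasoned that the two termini would stand far apart. A very large barrier was expected from all this. The forecaster concluded that the transition state would be late, since the step should be strongly uphill. The forecaster pictured the methyl carbon bridging the two termini with both partial bonds long, and it expected the forming bond to be somewhat shorter than the breaking one.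

Which quantity has to be known before anything else? The geometry of the saddle point comes to mind, beginning with the new bond. The optimised structure has C5-C1 measuring 2.12 Å at the transition state, set against C5-C1 measuring 1.52 Å at the product end of the path. On that distance, the blind forecast of 2.05 Å for C5-C1 at the transition state came out 0.07 Å too short, which counts as a hit. The old bond is the next thing to ask about. In the calculation it appears as C7-C5 measuring 2.17 Å, where the starting structure shows C7-C5 measuring 1.54 Å at the reactant end of the path. The blind forecast of 2.15 Å for C7-C5 at the transition state came out 0.02 Å too short, which counts as a hit.

Lengths alone do not tell how much bonding is left, and a second scale is needed: by bond order is meant the Wiberg bond order in the IAO basis, by charge the IAO charge, at B3LYP-D3(BJ)/def2-SVP. On that scale the saddle point carries a C5-C1 bond order of 0.42 at the transition state and a C7-C5 bond order of 0.44. How far along is each change? C5-C1 has covered 42% of the way to its product bond order, and C7-C5 has covered 55% of the way to its product bond order. On average the two forming and breaking bonds stand at 49% of their change in bond order. Does the path pause anywhere? Here the path runs in one stage, and the computed bond orders yield a synchronicity of 0.87 at the transition state. As for where the saddle point lies between the two ends, the blind forecast that the transition state would be late does not hold: the transition state is central.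

Only the energies remain, and they need a convention: unless something else is named, an energy here is an electronic energy at ωB97M-V/def2-TZVP on geometries from B3LYP-D3(BJ)/def2-SVP in the gas phase, and a barrier is counted from the minimum at the reactant end of the path. How do the two ends of the path compare? The calculation finds a reaction energy of 12.6 kcal/mol in electronic energy between the minima at the two ends of the path at ωB97M-V/def2-TZVP//B3LYP-D3(BJ)/def2-SVP in the gas phase. How high is the climb between them? The migration of the methyl group meets a barrier in electronic energy above the minimum at the reactant end of the path at ωB97M-V/def2-TZVP//B3LYP-D3(BJ)/def2-SVP in the gas phase that comes to 63.1 kcal/mol. Regarding this height, the blind forecast of 70.0 kcal/mol for the barrier in electronic energy above the minimum at the reactant end of the path at ωB97M-V/def2-TZVP//B3LYP-D3(BJ)/def2-SVP in the gas phase came out 6.9 kcal/mol too high.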